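`C[C@@:10]12[CH:3]=[CH:7][C@@H:9]([C:8](=O)[O:1]1)[C:6](C(F)(F)F)=[CH:5]2`

C10 is a bridgehead carbon that carries a methyl group and is bonded to the ring oxygen O1, with C3 and C5 as its two carbon neighbours. C9, the other bridgehead, carries a hydrogen and the carbonyl carbon C8, with C7 and C6 as its neighbours. The trifluoromethyl group stands on C6, next to C9, and C6 is double-bonded to C5, next to C10. C3 and C7 share the second double bond of the bicycle. O1 and C8 belong to the lactone bridge. The step as drawn is `C[C@@:10]12[CH:3]=[CH:7][C@@H:9]([C:8](=O)[O:1]1)[C:6](C(F)(F)F)=[CH:5]2>>C[c:10]1[cH:3][cH:7][cH:9][c:6](C(F)(F)F)[cH:5]1.O=[C:8]=[O:1]`. As drawn, from left to right, this step is a retro-Diels-Alder loss of carbon dioxide from the bicyclic adduct of a 2-pyrone and an alkyne. C9-C8 and C10-O1 break, and C8 and O1 leave as `O=C=O`. The six carbons C3, C5, C6, C7, C9 and C10 remain as the ring of `Cc1cccc(C(F)(F)F)c1`.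

From these structures one would expect a single transition state with no intermediate. The forecaster reasoned that both bridge bonds would lengthen at once but to different degrees. It reasoned that stretching C10-O1 would put positive character on C10. The methyl group and the adjacent double bonds should stabilise that character. The acyl oxygen should tolerate negative character. Breaking C9-C8 should receive less assistance, so C10-O1 would run ahead and C9-C8 would trail. The forecaster argued that the driving force should be large, since an aromatic ring and a very stable small molecule would emerge. That driving force should place the transition state early. The forecaster expected the same gain to ease the barrier.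

For what follows, the level is B3LYP-D3(BJ)/def2-SVP in the gas phase and the energies are given in electronic energy, unless something else is named; a barrier is counted from the minimum at the reactant end of the path. Bond orders are Wiberg bond orders in the IAO basis and charges are IAO charges. Where does the transition state lie? The transition state lies at 36% of the stretch of the path in which the bonds change. The bonds to watch there are C9-C8 and C10-O1: at 36% of the stretch of the path in which the bonds change the electronic energy at B3LYP-D3(BJ)/def2-SVP in the gas phase is 12.9 kcal/mol above the minimum at the reactant end of the path, with C9-C8 at 1.74 Å (bond order 0.66), C10-O1 at 1.94 Å (0.43). In the calculation, the climb to this point comes out as a barrier in electronic energy above the minimum at the reactant end of the path at ωB97M-V/def2-TZVP//B3LYP-D3(BJ)/def2-SVP in the gas phase that comes to 18.1 kcal/mol. The path's own profile has a barrier in electronic energy above the minimum at the reactant end of the path at B3LYP-D3(BJ)/def2-SVP in the gas phase that comes to 12.9 kcal/mol. The blind forecast of 27.0 kcal/mol for the barrier in electronic energy above the minimum at the reactant end of the path at B3LYP-D3(BJ)/def2-SVP in the gas phase lies 14.1 kcal/mol over the calculated value.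

Now the position of the transition state. The blind forecast that the transition state would be early holds: judged by how far the bond changes have come at the transition state, 39% on average (under 40% early, over 60% late), the transition state is early; the per cent of the stretch says where it lies on the way, which is another measure. Do C10-O1 and C9-C8 change together or one after the other? C10-O1 is half changed at 35% of the stretch of the path in which the bonds change, and C9-C8 is half changed at 52% of that stretch. The blind forecast that C10-O1 would change before C9-C8 along the path holds: along the path C9-C8 lags behind C10-O1. On the shape of the path, the forecast that the path would run in one stage holds: the path has a single stage.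

C9-C8 and C10-O1 are again the bonds to watch: at 97% of the stretch of the path in which the bonds change the electronic energy at B3LYP-D3(BJ)/def2-SVP in the gas phase is 21.7 kcal/mol below the minimum at the reactant end of the path, with C9-C8 at 2.38 Å (bond order 0.08), C10-O1 at 2.34 Å (0.02). At 97% of that stretch the path is not yet at its end: the energy there lies 30.1 kcal/mol above the minimum at the product end of the path. The whole step has a reaction energy of -51.8 kcal/mol in electronic energy between the minima at the two ends of the path at B3LYP-D3(BJ)/def2-SVP in the gas phase.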